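`CO[C:7]([O:6][CH2:9][C:2](c1cccc(C#N)c1)=[CH2:5])=[S:8]>>CO[C:7](=[O:6])[S:8][CH2:5][C:2](c1cccc(C#N)c1)=[CH2:9]`

`CO[C:7]([O:6][CH2:9][C:2](c1ccccc1)=[CH2:5])=[S:8]>>CO[C:7](=[O:6])[S:8][CH2:5][C:2](c1ccccc1)=[CH2:9]`

The pair shown is made of two reactions of a single class: from left to right as drawn, a [3,3] rearrangement of an O-allylic thiono compound to the S-allylic thiolo compound, drawn as one step each time.

The 3-cyanophenyl member and the phenyl member share everything that reacts: the atoms C2, C5, O6, C7, S8 and C9, and the methoxy group on C7. The left-hand side of each reaction is one molecule. C7 carries S8 as a double-bonded sulfur and O6 as a single-bonded oxygen, O6 is bonded to the methylene carbon C9, C9 is attached to C2, and C2 carries the aromatic ring and a double bond to the methylene end C5. The right-hand side of each is again one molecule, built from the same atoms: the sulfur links C7 to C5, and the oxygen sits on C7 alone as a carbonyl oxygen. S8-C5 forms and O6-C9 breaks. C7-O6 rises to a double bond and S8-C7 drops to a single bond; C9-C2 rises to a double bond and C2-C5 drops to a single bond. The one group that changes from member to member is the ring on C2, an atom whose bonds change, standing between C5 and C9. On both sides of the 3-cyanophenyl member, that ring carries a cyano group further off, at ring position three, counting the carbon bonded to C2 as position one. The phenyl member has a hydrogen at that position on both sides.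

One definition serves both members: right-hand side less left-hand side, taken between the reactant and the product, each at its lowest located minimum; lower means more negative or less positive, and a lower member is named only where the two differ by more than 1.0 kcal/mol; the structures of reactants and products were optimised once, in the gas phase, and both media use them; the level B3LYP-D3(BJ)/def2-SVP and electronic energy are common to the four reaction energies.

Taken in the gas phase, the reaction energy is -16.2 kcal/mol in the 3-cyanophenyl member's case and -15.0 kcal/mol in the phenyl member's; the two differ by 1.2 kcal/mol, with the 3-cyanophenyl member the lower.

In a conductor-like polarizable continuum model of toluene, -15.9 kcal/mol is computed as the reaction energy of the 3-cyanophenyl member, -14.7 kcal/mol as that of the phenyl member, so that the 3-cyanophenyl member lies 1.2 kcal/mol lower.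

The difference, the phenyl member's reaction energy less the 3-cyanophenyl member's, is what a formal exchange would cost or give: the phenyl member's reaction forwards together with the 3-cyanophenyl member's backwards.

The step from the gas phase to the conductor-like model of toluene changes the reaction energy of the 3-cyanophenyl member by +0.3 kcal/mol and that of the phenyl member by +0.3 kcal/mol: the difference stays at +1.2 kcal/mol, the same to the tenth.

The count for this class covers 143 pairs built from 121 reactions: one reaction energy shifts by 0.2 kcal/mol and a pair's difference by 0.2 kcal/mol (median sizes); in eight pairs out of ten the difference changes by 0.3 kcal/mol at most; a lower member is named in the gas phase in 64 pairs; in the conductor-like model of toluene that member stays lower in 57, gives way in none, and the call is too close in 7; this pair is part of that count.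

If a further pair from the class is to be judged, carry the difference in the gas phase over unchanged; eight times out of ten the difference in the conductor-like model of toluene lies within 0.3 kcal/mol of that; the lower member stays the lower in 57 of 64 pairs that can be ranked; single reaction energies are shifted no more than differences in this class: 0.2 kcal/mol against 0.2 kcal/mol in the median; the counts compare one setting with the other and give no verdict on the continuum model.

In this pair the difference is the same to the tenth at both settings, within the rule's 0.3 kcal/mol; in the gas phase as in the conductor-like model of toluene, the lower reaction energy belongs to the 3-cyanophenyl member.

How often such an estimate holds was counted on some computed cases of the class; for further cases it may hold less often.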